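A: The forecaster thought at once of a ring closure across the oxygen. Here is the step as drawn: `C[c:6]1[cH:3]o[c:8](O)[c:4]1N>>C[C:6]1=[C:4](N)[C@@:8]2(O)O[C@H:3]21`.

B: Read me the structures before anything else.

A: The starting ring `C[c:6]1[cH:3]o[c:8](O)[c:4]1N` has five atoms, one of them oxygen. C8 and C3 are the two carbons joined to that oxygen. C8 carries the hydroxy group, C4 the amino group and C6 the methyl group. In the product `C[C:6]1=[C:4](N)[C@@:8]2(O)O[C@@H:3]12` a new bond C8-C3 forms, so a ring of three atoms made of C8, C3 and the oxygen shares that bond with a ring of four carbons.

B: And the other bonds?

A: C8-C4 drops to a single bond. C4-C6 rises to a double bond. C6-C3 drops to a single bond.

B: How did the forecaster get from there to a barrier?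

A: The forecaster reasoned that the closure is that of a four-electron diene unit. It reasoned that the oxygen bridge would allow only the thermally forbidden mode. It expected three costs at once: the loss of the delocalization of the starting ring, the price of building the small fused rings, and the forbidden crossing. The forecaster concluded that the barrier should be very high.

B: Did the substituents count for anything in its view?

A: The forecaster thought the hydroxy and amino groups would help somewhat. It expected them to weaken the delocalization of the ring and to steady the biradicaloid character of the transition state. The forecaster judged that this would shift the barrier without changing the nature of the step.

B: And the position of the transition state?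

A: The forecaster reasoned that a strongly uphill step should have a transition state like the product. It expected C8 and C3 to come a long way toward each other before the energy tops out. Its guesses for the position and for the forming bond would follow from that reasoning.

B: Now the geometry of the saddle point.

A: The calculation gives a C8-C3 distance of 1.98 Å at the transition state, against a C8-C3 distance of 1.46 Å at the product end of the path. The saddle point carries a single imaginary frequency of 469i cm-1, and the path runs in one stage.

B: How much of a bond is there at that distance?

A: A convention is needed here: charges are IAO charges and bond orders are Wiberg bond orders in the IAO basis, at B3LYP-D3(BJ)/def2-SVP. The calculation gives a C8-C3 bond order of 0.42 at the transition state, and C8-C3 has covered 37% of the way to its product bond order.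

B: And around the carbon ring?

A: There the calculation gives a C8-C4 bond order of 0.95, a C4-C6 bond order of 1.70 and a C6-C3 bond order of 0.99.

B: Do the two closing carbons differ in charge?

A: The calculation starts with C8 with a charge of 0.29 e at the reactant end of the path and C3 with a charge of -0.02 e. At the saddle point it gives C8 with a charge of 0.50 e at the transition state and C3 with a charge of -0.26 e.

B: Then the energies. On what footing?

A: For everything that comes now, the level is ωB97M-V/def2-TZVP//B3LYP-D3(BJ)/def2-SVP in the gas phase and the energies are given in electronic energy, unless something else is named; a barrier is counted from the minimum at the reactant end of the path. The calculation gives a barrier of 85.9 kcal/mol in electronic energy above the minimum at the reactant end of the path at ωB97M-V/def2-TZVP//B3LYP-D3(BJ)/def2-SVP in the gas phase.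

B: What do the other functionals say?

A: As the calculation has it, on this one geometry the barrier in electronic energy above the minimum at the reactant end of the path in the gas phase comes to 88.2 kcal/mol at B3LYP-D3(BJ)/def2-SVP, 88.5 kcal/mol at M06-2X/def2-TZVP and 85.9 kcal/mol at ωB97M-V/def2-TZVP.

B: And the product end?

A: The calculation gives a reaction energy of 53.5 kcal/mol in electronic energy between the minima at the two ends of the path at ωB97M-V/def2-TZVP//B3LYP-D3(BJ)/def2-SVP in the gas phase.

B: Go through the guesses. The forming bond.

A: On the distance, the blind forecast of 1.95 Å for C8-C3 at the transition state came out 0.03 Å too short, which counts as a hit.

B: The position.

A: On that, the blind forecast that the transition state would be late does not hold: the saddle point is early.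

B: The height.

A: On the height, the blind forecast of 68.0 kcal/mol for the barrier in electronic energy above the minimum at the reactant end of the path at ωB97M-V/def2-TZVP//B3LYP-D3(BJ)/def2-SVP in the gas phase came out 17.9 kcal/mol too low.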